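Look at the groups on the reacting atoms, as you see them drawn here: `[CH:2]#[N+:8][NH-:9].CC(C)O[CH:6]=[CH2:7]>>CC(C)O[C@H:6]1[CH:2]=[N:8][NH:9][CH2:7]1`. As drawn, from left to right, this step is a 1,3-dipolar cycloaddition of a nitrile imine to an alkene. What sits on the three reacting atoms of the nitrile imine `[CH:2]#[N+:8][NH-:9]`? Hydrogen and nothing else: C2 bears one hydrogen, N9 bears one hydrogen, and N8, in the middle of the chain, bears none. The formal charges stand on the two nitrogens, plus on N8 and minus on N9. A triple bond joins C2 to N8. And the alkene `[CH2:7]=[CH:6]OC(C)C`? A double bond joins its two reacting carbons, C6 and C7. C6 bears one hydrogen and the oxygen of an isopropoxy group, while C7 is a methylene end with its two hydrogens. The alkene therefore carries one substituent, and that substituent stands directly on a reacting atom, C6.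

Which atoms meet? As drawn, C2 pairs with C6, and N9 pairs with C7. Two bonds form: C2-C6 and N9-C7. The C2-N8 triple bond drops to a double bond, and C6-C7 drops to a single bond. N8-N9 is drawn as a single bond on both sides of the arrow. What is new in the product `CC(C)O[C@H:6]1[CH:2]=[N:8][NH:9][CH2:7]1`? The formal charges are gone, and C6 is now a stereocentre that bears the isopropoxy group and its hydrogen. The two new bonds close a ring of five atoms, with C2, N8 and N9 from the nitrile imine and C6 and C7 from the alkene.

Counted from the separated molecules: electronic energies, gas phase, geometries from B3LYP-D3(BJ)/def2-SVP throughout. This step's barrier reads 9.4 kcal/mol at B3LYP-D3(BJ)/def2-SVP and 11.5 kcal/mol at B3LYP-D3(BJ)/def2-TZVP, a move by +2.1 kcal/mol. The 173 steps of its class computed alike show +2.6 kcal/mol in the median for that change, eight of ten between +2.1 kcal/mol and +3.9 kcal/mol: this step lies at the lower edge of that span. The barrier at B3LYP-D3(BJ)/def2-SVP with the class's median added came within 1.3 kcal/mol of the barrier at B3LYP-D3(BJ)/def2-TZVP in eight of ten or more of these steps: allow for as much on a next step of the class. Tried on this step: 12.0 kcal/mol expected, 11.5 kcal/mol found at B3LYP-D3(BJ)/def2-TZVP: off by 0.5 kcal/mol, inside the allowance.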